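Notes to self on the ring closure `C[C:5](C)=[N:6]/[CH:3]=[CH:9]\N>>C[C:5]1(C)[N:6]=[CH:3][CH:9]1N`. Start with what hangs on the reacting atoms. C5 carries two methyl groups and is double-bonded to N6. N6 is singly bonded to C3, which bears one hydrogen. C3 is double-bonded to C9, and C9 bears one hydrogen and the amino group. So the chain C5, N6, C3, C9 holds two double bonds with a single bond between them, and its two ends are C5 and C9.

In the product `C[C:5]1(C)[N:6]=[CH:3][CH:9]1N` those four atoms make up a four-membered ring. C5-C9 forms. C5-N6 drops to a single bond. C3-N6 rises to a double bond. C3-C9 drops to a single bond. Nothing breaks as drawn, and the reacting atoms at the transition state form a ring of four.

What would one expect from the structures alone? The forecaster reasoned that a single new bond and a shift of the double bond should go in one continuous event. It expected a smooth climb to one saddle and a descent to the ring with nothing hidden in between. The forecaster argued that the small ring with its internal double bond should cost energy, and that the open chain would give up its conjugation on closing. The forecaster concluded that the closure would be endothermic, so the transition state should look like the product. On the height, the forecaster thought the two methyl groups on C5 and the amino group on C9 would help the closure somewhat. It reasoned that turning the methyl groups against the neighbouring ring carbon would cost something in return.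

Two conventions before any numbers. On the bond measures: by bond order is meant the Wiberg bond order in the IAO basis, by charge the IAO charge. On the energies: what follows is electronic energy at B3LYP-D3(BJ)/def2-SVP in the gas phase wherever nothing else is named, with each barrier counted from the minimum at the reactant end of the path.

Now walk the path, keeping an eye on the gap between the two chain ends. Near the start, 6% into the stretch of the path in which the bonds change, the electronic energy at B3LYP-D3(BJ)/def2-SVP in the gas phase stands at 37.2 kcal/mol above the minimum at the reactant end of the path; C5-C9 is 2.54 Å long (bond order 0.12).

Where is the top? The calculation puts it like this: the transition state comes at 46% of the stretch of the path in which the bonds change. On that placement, the blind forecast that the transition state would be late does not hold: judged by how far the bond changes have come, the transition state is central.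

How high is it? The calculation gives a barrier of 52.3 kcal/mol in electronic energy above the minimum at the reactant end of the path at B3LYP-D3(BJ)/def2-SVP in the gas phase. A single point on the same geometry gives a barrier of 53.4 kcal/mol in electronic energy above the minimum at the reactant end of the path at ωB97M-V/def2-TZVP//B3LYP-D3(BJ)/def2-SVP in the gas phase. On the height, the blind forecast of 38.0 kcal/mol for the barrier in electronic energy above the minimum at the reactant end of the path at B3LYP-D3(BJ)/def2-SVP in the gas phase came out 14.3 kcal/mol too low.

How does the new bond stand at the product end of the stretch? There, 99% into the stretch of the path in which the bonds change, the electronic energy at B3LYP-D3(BJ)/def2-SVP in the gas phase stands at 26.8 kcal/mol above the minimum at the reactant end of the path; C5-C9 is 1.77 Å long (bond order 0.86).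

Last question for these notes, the shape of the path: the blind forecast that the path would run in one stage holds: along the path the bonds change in one stage.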